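Start with what you can read straight off the drawing, the groups on the reacting atoms: `COC(=O)[C:9](C)=[N+:1]=[N-:5].CO[C:2]#[C:4]C>>COC(=O)[C@@:9]1(C)[N:1]=[N:5][C:2](OC)=[C:4]1C`. C9 carries a methyl group and an ester group, and it is bonded to N1, which is bonded to the end nitrogen N5. Across from them, C2 carries a methoxy group and C4 carries a methyl group, with a triple bond between those two carbons. As drawn, from left to right, this step is a 1,3-dipolar cycloaddition of a diazo compound to an alkyne. Partner A is `COC(=O)[C:9](C)=[N+:1]=[N-:5]`, which bears N1, N5 and C9, and partner B is `C[C:4]#[C:2]OC`, which bears C2 and C4.

Which bonds have to form? You need two new ones, C9-C4 and N5-C2. They close a ring of five atoms: C9, N1, N5, C2 and C4. C9-N1 drops to a single bond, and C2-C4 drops to a double bond.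

What would you predict from the structures alone? The forecaster reasoned that the ester group on C9 would pull electron density away from that carbon, and so mistook N5 for the nucleophilic end, which in a diazo compound is the carbon. It reasoned that the methoxy group on C2 would donate its lone pair into the triple bond and leave C2 with partial positive character. From that view of N5, the forecaster concluded that a nucleophilic nitrogen meeting an electrophilic carbon would put N5-C2 further along than C9-C4 at the transition state. It guessed a distance for each forming bond, with C9-C4 the longer one. The forecaster judged that the supposed match across N5-C2 should help and that the groups on the alkyne and the quaternary carbon built at C9 should cost some energy. It guessed a barrier above the complex of the two partners.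

Now go to the transition state. How long are the forming bonds there? The optimised structure has 2.34 Å for C9-C4 and 2.28 Å for N5-C2 at the transition state. The forecast of 2.50 Å for C9-C4 was 0.16 Å too long. For the other bond, the forecast of 2.12 Å for N5-C2 was 0.16 Å too short. And in the finished ring? There you find a C9-C4 distance of 1.51 Å at the product end of the path and an N5-C2 distance of 1.42 Å.

How far has each bond come? Here the charges are IAO charges and the bond orders are of Wiberg's kind, in the IAO basis, at B3LYP-D3(BJ)/def2-SVP. In the calculation, C9-C4 has made 26% of its change in bond order at the transition state, and N5-C2 has made 24% of its change in bond order. The blind forecast that N5-C2 would be further along than C9-C4 at the transition state does not hold: at the transition state, C9-C4 and N5-C2 are about equally far along. This is an early transition state, and along the path the bonds change in one stage.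

Now for the energies. Note the convention: unless something else is named, an energy here is an electronic energy at ωB97M-V/def2-TZVP on geometries from B3LYP-D3(BJ)/def2-SVP in the gas phase and a barrier is counted from the complex of the two partners. How high is the climb? The calculation gives a 26.6 kcal/mol barrier at ωB97M-V/def2-TZVP//B3LYP-D3(BJ)/def2-SVP in the gas phase, in electronic energy, above the complex of the two partners. The blind forecast of 16.0 kcal/mol for the barrier in electronic energy above the complex of the two partners at ωB97M-V/def2-TZVP//B3LYP-D3(BJ)/def2-SVP in the gas phase was 10.6 kcal/mol too low.

What does it cost to bend each partner into shape? The electronic distortion energy of partner B at B3LYP-D3(BJ)/def2-SVP in the gas phase, 15.9 kcal/mol, is smaller than that of partner A, 18.1 kcal/mol. Against that cost stands an electronic interaction energy of -18.3 kcal/mol between the two distorted partners at the transition state at B3LYP-D3(BJ)/def2-SVP in the gas phase.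

Where does the step end? It ends with a reaction energy of -53.4 kcal/mol at ωB97M-V/def2-TZVP//B3LYP-D3(BJ)/def2-SVP in the gas phase, in electronic energy, between the minima at the two ends of the path.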